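I start with what the forecaster could see: the drawn structures, the bonds that change, the method and the question. It saw no number from the calculation. I want to walk the same road, then check each stop.

The reactant is `CC(C)(C)O/[CH:2]=[CH:1]\[O:8][CH2:3]/[CH:5]=[CH:7]/C`. The product is `CC(C)(C)O[C@@H:2]([C@H:7](C)[CH:5]=[CH2:3])[CH:1]=[O:8]`. I read the connectivity. C2 bears the tert-butoxy group and is doubly bonded to C1. C1 is joined to O8, and O8 to the methylene C3. C3 is joined to C5, and C5 is doubly bonded to C7, which bears a methyl group. That makes a chain of six atoms. C2-C7 forms. O8-C3 breaks. In the drawings C1-O8 rises to a double bond and C3-C5 rises to a double bond. C2-C1 drops to a single bond, and so does C5-C7. The reacting atoms form a ring of six at the transition state, in the boat shape.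

Now the forecaster's reasoning. The forecaster reasoned that the lone pairs of the tert-butoxy oxygen push density toward C2 (probably a mistake, since they mainly enrich the far alkene carbon, C1), so that the new carbon-carbon bond should be well supported. It expected this to bring the barrier down somewhat against the parent ether without substituents. The methyl group on C7 was thought to be a mild burden that would cancel a small part of that gain. The forecaster argued that the boat would put the two three-atom parts in an eclipsed relation and would cost energy against the chair. From these items it guessed its barrier.

On geometry, the forecaster pictured the breaking oxygen-carbon bond as stretched but still bound. It expected the forming carbon-carbon bond to be the longer of the two partial bonds. The donor group and the boat should, in the forecaster's view, lengthen both a little. The forecaster assumed that breaking and making would be about equally advanced, so that the transition state should be central.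

I commit to that and turn to the optimised structures. I take the forming bond as my starting point. The saddle point has C2-C7 measuring 2.51 Å at the transition state. The forecast of 2.25 Å for C2-C7 was 0.26 Å too short. For scale, the finished bond appears as C2-C7 measuring 1.55 Å at the product end of the path.

Next the breaking bond. I find O8-C3 measuring 1.43 Å at the reactant end of the path. The stretched bond shows up as O8-C3 measuring 2.13 Å at the transition state. On this distance, the forecast of 1.98 Å for O8-C3 was 0.15 Å too short, which counts as a hit.

How high is the climb? A convention is needed here: energies are given in electronic energy at ωB97M-V/def2-TZVP//B3LYP-D3(BJ)/def2-SVP in the gas phase, unless something else is named, and a barrier is counted from the minimum at the reactant end of the path. The computed path has a barrier of 34.1 kcal/mol in electronic energy above the minimum at the reactant end of the path at ωB97M-V/def2-TZVP//B3LYP-D3(BJ)/def2-SVP in the gas phase. The blind forecast of 31.0 kcal/mol for the barrier in electronic energy above the minimum at the reactant end of the path at ωB97M-V/def2-TZVP//B3LYP-D3(BJ)/def2-SVP in the gas phase was 3.1 kcal/mol too low. The other side of the hill gives a reaction energy in electronic energy between the minima at the two ends of the path at ωB97M-V/def2-TZVP//B3LYP-D3(BJ)/def2-SVP in the gas phase that comes to -14.4 kcal/mol.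

How far have the two bonds come at the top? A definition: by bond order is meant the Wiberg bond order in the IAO basis, by charge the IAO charge, at B3LYP-D3(BJ)/def2-SVP. For the new bond, C2-C7 has covered 25% of the way to its product bond order at the transition state. For the old one, O8-C3 has covered 69% of the way to its product bond order. So breaking runs ahead of making, against the forecaster's guess that the two would be about equally advanced. I note that on average the two forming and breaking bonds stand at 47% of their change in bond order. As to where the saddle point lies on the path, the blind forecast that the transition state would be central holds: this is a central transition state.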